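The forecaster could see the structures and the bonds that change, and it could see no number from the calculation. Drawn on the page, the step runs `C[N+:4](=[CH2:1])[CH2-:6].C1CC1[C:9]#[CH:7]>>C[N:4]1[CH2:1][CH:7]=[C:9](C2CC2)[CH2:6]1`. As drawn, from left to right, this step is a 1,3-dipolar cycloaddition of an azomethine ylide to an alkyne. Partner A is `[CH2:1]=[N+:4]([CH2-:6])C`, which bears C1, N4 and C6, and partner B is `[CH:7]#[C:9]C1CC1`, which bears C7 and C9.

Reading the drawing as a chemist would, C1 and C6 are the two methylene ends, each bonded to N4, and N4 also carries a methyl group. C7 is the terminal alkyne carbon with its hydrogen, and C9 is the internal alkyne carbon that carries the cyclopropyl group. C1-C7 forms, C6-C9 forms, and a ring of five atoms closes through N4, C1, C7, C9 and C6. The triple bond C7-C9 drops to a double bond, and C1-N4 drops to a single bond.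

The forecaster reasoned that this ylide is the simplest kind, with only a methyl group on nitrogen and nothing stabilizing on either end carbon. It reasoned that such a dipole should be high in energy and strongly nucleophilic, so the barrier should be low. The forecaster judged the alkyne to be ordinary and unactivated, and it thought the cyclopropyl group too weak a donor to help much. The forecaster assumed that the complex of the two partners would already have some stabilizing contact, which would add to the climb.

The forecaster reasoned that the two ylide ends are equivalent and that any difference between the forming bonds would come from the alkyne. The open terminal carbon C7 should carry the larger orbital amplitude, so C1-C7 should be the shorter bond. The cyclopropyl group should shield C9, and C6-C9 should stay longer. The forecaster expected that difference to be moderate. A low barrier on a strongly exothermic ring closure should mean a transition state that looks like the reactants, with both forming bonds still long. The forecaster concluded that the transition state would be early.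

Now the calculation, with the energies to begin with. Unless the sentence names something else, read every energy as electronic energy at ωB97M-V/def2-TZVP on geometries from B3LYP-D3(BJ)/def2-SVP in the gas phase and every barrier as measured from the complex of the two partners. Taking the step from end to end, the calculation gives a reaction energy of -83.1 kcal/mol between the minima at the two ends of the path, in electronic energy at ωB97M-V/def2-TZVP//B3LYP-D3(BJ)/def2-SVP in the gas phase. For the climb itself there is a barrier that comes to 4.3 kcal/mol above the complex of the two partners, in electronic energy at ωB97M-V/def2-TZVP//B3LYP-D3(BJ)/def2-SVP in the gas phase. The blind forecast of 7.0 kcal/mol for the barrier in electronic energy above the complex of the two partners at ωB97M-V/def2-TZVP//B3LYP-D3(BJ)/def2-SVP in the gas phase came out 2.7 kcal/mol too high.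

Next come the distances that a chemist would want to see on the structure. The optimised geometry has C1-C7 at 2.52 Å at the transition state. The forecast of 2.22 Å for C1-C7 came out 0.30 Å too short. On the other side of the ring the same geometry has C6-C9 at 2.53 Å. The forecast of 2.38 Å for C6-C9 came out 0.15 Å too short, which counts as a hit.

The frontier orbitals are worth a look at this point. On the ylide side the calculation places the HOMO of partner A at -4.2 eV at B3LYP-D3(BJ)/def2-SVP, and on the alkyne side it places the LUMO of partner B at 0.9 eV at B3LYP-D3(BJ)/def2-SVP. The gap from the HOMO of partner B to the LUMO of partner A at B3LYP-D3(BJ)/def2-SVP, 6.8 eV, is larger than the gap from the HOMO of partner A to the LUMO of partner B at B3LYP-D3(BJ)/def2-SVP, 5.1 eV.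

Then come the charges and the bond orders. For both of them, charges are IAO charges and bond orders are Wiberg bond orders in the IAO basis, at B3LYP-D3(BJ)/def2-SVP. Between the two partners, partner A has given up 0.12 e of charge at the transition state, and partner B has taken up 0.12 e of charge at the transition state. At the ylide ends, C1 starts from -0.38 e on C1 at the reactant end of the path and then carries -0.31 e on C1 at the transition state. Its partner end starts from -0.37 e on C6 at the reactant end of the path and then carries -0.32 e on C6 at the transition state.

What does the motion across the top look like? The saddle point has a single imaginary frequency of 276i cm-1. Of the stretching of the two forming bonds in the imaginary mode, C1-C7 makes up 52%, and of the stretching of the two forming bonds in the imaginary mode, C6-C9 makes up 48%. Along the path C1-C7 and C6-C9 change together, and along the path the bonds change in one stage.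

That leaves the question of how far the bonds have come. The forming bonds stand at a bond order of 0.20 for C1-C7 at the transition state and a bond order of 0.19 for C6-C9. In the ylide and alkyne frameworks the calculation has a bond order of 1.35 for C1-N4, a bond order of 2.64 for C7-C9 and a bond order of 1.35 for N4-C6. C1-C7 has covered 18% of the way to its product bond order, and C6-C9 has covered 17% of the way to its product bond order. C1-C7 and C6-C9 are about equally far along at the transition state. On average the two forming bonds stand at 18% of their change in bond order at the transition state. As for where the saddle point sits on the path, the blind forecast that the transition state would be early holds: this is an early transition state.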